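Exam question: which bonds change in the step `O=C(c1ccc(Cl)[n+]([O-:5])c1)Nc1c([O-])cccc1.C[CH2:4][Br:6]>>c1cc(C(=O)Nc2ccccc2[O-])c[n+](c1Cl)[O:5][CH2:4]C.[Br-:6]`, what does its transition state look like, and how high is its barrier?

Two bonds change: O5-C4 forms and C4-Br6 breaks. The change drawn is a displacement of halide from an alkyl halide by an anion. The substrate has a six-membered ring holding a positively charged nitrogen. That nitrogen bears O5, drawn with a formal negative charge. One ring neighbour of the nitrogen carries chlorine; the other is a ring carbon with hydrogen, and beyond it sits the ring carbon with the amide group. Through the amide nitrogen, the carbonyl carbon is joined to a benzene ring, which has a second formally negative oxygen on the carbon next to the attachment. That oxygen bears no label and keeps its bond in the product. C4 is the methylene carbon of the bromoethane, with a methyl group and Br6 on it. In the products, O5 joins the ring nitrogen to the ethyl group, and Br6 stands alone as bromide.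

As reference lengths, the computation gives C4-Br6 measuring 1.96 Å in the path's first minimum, and O5-C4 measuring 1.47 Å at the path's end. How long are the two bonds at the transition state? The saddle point shows 1.86 Å for O5-C4 and 2.62 Å for C4-Br6 at the saddle. For the next question, charges and Wiberg bond orders are from GFN2-xTB. How much bond does each of the two carry there? The computed structure has O5-C4 with a bond order of 0.46 in the transition structure, beside C4-Br6 with a bond order of 0.38. Which partner gives electrons? In the calculation, the substrate has given up charge at the transition state, and the bromoethane has taken up charge at the transition state.

What remains is the height of the step. The origin of both energies and geometries is OrbMol v2, which is a neural network potential. For the energy, the measure is gas-phase free energy (low modes treated after Grimme, at 298 K and 1 atm), from the complex of the two partners, unless noted. This step has a barrier that comes to 27.3 kcal/mol. The barrier belongs to one initial conformer. The potential approximates ωB97M-V in def2-TZVPD.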